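Look at `O=[C:6]1[CH2:9][C@@:8](C2CCC2)(C(F)(F)F)[O:5]1>>O=[C:6]=[CH2:9].FC(F)(F)[C:8](C1CCC1)=[O:5]` and start with what sits on the labelled atoms. The reactant holds a four-membered ring of one oxygen and three carbons. What stands on C8? That carbon carries two groups outside the ring, a trifluoromethyl group and a cyclobutyl group, and it bears no hydrogen. Inside the ring it is bonded to O5 and to C9. The trifluoromethyl carbon bears three fluorines. The cyclobutyl group is joined to C8 through one of its ring carbons, and none of its own bonds changes in this step. Next door, C9 is a methylene carbon with two hydrogens. C6 is the carbonyl carbon of the ring: it holds its oxygen by a double bond and is bonded to O5 and to C9. O5 sits between the carbonyl carbon and the carbon with the two groups. The ring is a lactone.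

Which bonds have to go? On the right of the arrow you see ketene and a ketone. The ring opens at two opposite edges: C9-C8 breaks, and O5-C6 breaks. Those two bonds share no atom. The ring atoms leave as two pairs: C6 stays with C9, and O5 stays with C8. C9-C6 rises to a double bond, which gives the ketene, with the carbonyl oxygen still on C6. C8-O5 rises to a double bond, which gives the ketone, and its carbonyl carbon C8 keeps both the trifluoromethyl group and the cyclobutyl group. One molecule goes in, two come out, and every hydrogen stays on its carbon. How high is the barrier to all this?

No structure was relaxed in a solvent: each number there rests on single points at the gas-phase geometries and is set against the gas phase; energies are electronic, at B3LYP-D3(BJ)/def2-SVP, the barrier counted from the minimum at the reactant end of the path; 0.5 kcal/mol or less counts as about the same. For the opening of this ring the calculation finds a barrier of 56.1 kcal/mol in the gas phase. The conductor-like model raises the barrier by 1.6 kcal/mol in acetonitrile and raises it by 0.9 kcal/mol in toluene. SMD raises the barrier by 2.2 kcal/mol in acetonitrile and raises it by 1.2 kcal/mol in toluene. For acetonitrile SMD leaves the barrier 0.6 kcal/mol above the conductor-like model's, the larger of the two gaps between the models. The charges are IAO charges. The labelled atoms are the ring atoms O5, C6, C8 and C9 of the reactant, and the bonds that change at them are C9-C8 and O5-C6, which break, and C9-C6 and C8-O5, which rise to double bonds. At the transition state the labelled atoms bear 0.35 e more charge, signs aside, than at the reactant end of the path. Take 100 steps computed alike whose labelled atoms bear over 0.10 e more charge, signs aside, at the transition state: acetonitrile in the conductor-like model lowers the barrier in 71 of them, leaves it about the same in 20 and raises it in 9; this step is among the 9 with the higher barrier; in SMD acetonitrile raises this step's barrier.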